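`C=[CH:8][N:2](N)/[C:9](N)=[N:7]/C`

We begin with the single change between the two structures: the group on C9. In the amino member, `C=[CH:8][N:2](N)/[C:9](N)=[N:7]/C`, C9 carries an amino group; in the methyl member, `C=[CH:8][N:2](N)/[C:9](C)=[N:7]/C`, it carries a methyl group. Nothing else on the board differs.

Let us read the step off the drawing, `C=[CH:8][N:2](N)/[C:9](N)=[N:7]/C>>C=[CH:8][N:7](C)/[C:9](N)=[N:2]/N`. In the reactant the vinyl carbon C8 is bonded to N2; in the product it is bonded to N7. So N2-C8 breaks and C8-N7 forms. C9 is bonded to both nitrogens on both sides, and at the saddle point the four reacting atoms C8, N2, C9 and N7 make a ring of four atoms. In the drawn structures C9-N7 drops to a single bond and N2-C9 rises to a double bond. The varied group therefore sits on a reacting atom, the one that holds the two nitrogens, and one atom away from each end of the vinyl shift. C9 itself keeps all of its neighbours.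

What do we want to know? How high is the barrier for each member? How long are the two bonds to C8 at the saddle point, and how far has each changed? Where does each member come out in energy?

For the energies we need a convention: what follows is electronic energy at B3LYP-D3/TZVP in the gas phase wherever nothing else is named, with each barrier counted from the reactant as the data set optimised it on its own. The energies are the RGD1 data set's own, at B3LYP-D3/TZVP; the set assigned each saddle point to its reaction with a trained classifier and reports no path followed from any of them at a DFT level; bond orders and charges are ours, at B3LYP-D3(BJ)/def2-SVP on the data set's geometries.

Now the barriers, where the calculation gives a clear statement: from the methyl member to the amino member the barrier in electronic energy at B3LYP-D3/TZVP in the gas phase (above the reactant as the data set optimised it on its own) goes up by 2.0 kcal/mol, from 52.2 kcal/mol to 54.2 kcal/mol.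

Next we look at the saddle points themselves. The group stands on C9, and C9 is bonded to N7 and to N2. We ask about the bonds from these two nitrogens to C8, beginning with the lengths in the amino member, where the calculation gives this: C8-N7 at the transition state of the amino member, 1.68 Å, and N2-C8, 1.71 Å, are about the same.

To speak of how far a bond has changed we need one definition: bond orders are Wiberg bond orders in the IAO basis, at B3LYP-D3(BJ)/def2-SVP on the data set's geometries. With the two members set side by side, the calculation finds that the two members are about the same in the C8-N7 distance, the N2-C8 distance, the share of its change in bond order that C8-N7 has made and the share of its change in bond order that N2-C8 has made, all at the transition state. On the position of the saddle point between the two sides, the transition state is central in both members.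

That leaves the product side. In both products the vinyl group sits on N7, beside the methyl group that N7 carried in the reactant, and N2 keeps its amino group. For the energy of the step the calculation finds that the reaction energy in electronic energy at B3LYP-D3/TZVP in the gas phase (between the molecules of the two sides, each as the data set optimised it on its own) for the amino member, 0.0 kcal/mol, is higher than that for the methyl member, -2.1 kcal/mol.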